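A: Here are the bonds to be made and broken in `COC(=O)[C:2]1=[C:1](c2ccco2)[C@@H:9]2O[C@H:3]1[CH:5]=[CH:7]2>>COC(=O)[c:2]1[c:1](-c2ccco2)[cH:9]o[cH:3]1.[CH:7]#[CH:5]`: C9-C7 and C3-C5 break, and no new bond forms between atoms that start apart.

B: What ties the two fragments to each other in the reactant?

A: Those two bonds alone. C5 and C7 are the unsubstituted alkene carbons, C5 is tied to C3, and C7 is tied to C9. With both ties gone, C5-C7 rises to a triple bond and leaves as `C#C`.

B: And what stays behind?

A: Five ring atoms: C3, C2, C1, C9 and the bridging oxygen. They already form a five-membered ring in the reactant, and the oxygen stays bonded to C3 and to C9. That ring is the new furan ring of `COC(=O)c1cocc1-c1ccco1`.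

B: Where do the electrons of the two broken bonds end up?

A: Drawn with curved arrows, three electron pairs move round the six-membered carbon ring of the reactant. C1-C2 drops to a single bond, and C9-C1 and C2-C3 gain double-bond character.

B: Do the ester and furyl groups lose a bond?

A: They keep theirs. The ester group stands on C2 and the furyl group on C1, so the two end up on neighbouring carbons of the new ring. C3 and C9 each keep their hydrogen and become the ring carbons next to oxygen.

B: How high is the barrier to this loss of acetylene?

A: No structure was relaxed in a solvent: each number there rests on single points at the gas-phase geometries and is set against the gas phase; energies are electronic, at B3LYP-D3(BJ)/def2-SVP, the barrier counted from the minimum at the reactant end of the path; 0.5 kcal/mol or less counts as about the same. The calculation finds a barrier of 40.0 kcal/mol in the gas phase for this step.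

B: The conductor-like model raises the barrier by 0.2 kcal/mol in acetonitrile and raises it by 0.1 kcal/mol in toluene: both count as about the same as in the gas phase.

A: SMD raises the barrier by 1.2 kcal/mol in acetonitrile and raises it by 1.6 kcal/mol in toluene.

B: Between the conductor-like model and SMD the barrier differs most for toluene: by 1.5 kcal/mol, SMD's being the higher.

A: By charge is meant the IAO charge. The labelled atoms are the carbons C1, C2, C3, C5, C7 and C9 as drawn: C9-C7 and C3-C5 break, C9-C1 and C2-C3 gain double-bond character, C1-C2 drops to a single bond, and C5-C7 rises to a triple bond.

B: At the transition state the labelled atoms bear about as much charge, signs aside, as at the reactant end of the path.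

A: Of every 100 steps computed alike whose labelled atoms bear about as much charge, signs aside, at the transition state, acetonitrile in the conductor-like model lowers the barrier in 47, leaves it about the same in 35 and raises it in 18: this step is one of the 35 with about the same barrier; in SMD acetonitrile raises this step's barrier.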